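The case is a loss of dihydrogen from within one molecule, `C[C@@H:3]1C[C@@H:4]1[C@@H:1](C)O`, and the drawn structures already fix the setting. C1 is the carbinol carbon: it bears a hydroxyl group, a methyl group, the hydrogen H1 and the ring carbon C4. C3 is a member of the three-membered ring, and it bears a methyl group and the hydrogen H3. C4, also in the ring, stands between the two, bonded to C1 on one side and to C3 on the other. The remaining ring member is a methylene group that takes no part in the change.

The whole reaction is `C[C@@H:3]1C[C@@H:4]1[C@@H:1](C)O>>C[C-:3]1C[C@@H:4]1[C+:1](C)O.[H][H]`. Three bonds change as drawn. C1-H1 breaks, C3-H3 breaks, and H1-H3 forms. The two hydrogens leave as `[H][H]`. The carbon skeleton stays behind as `C[C+:1](O)[C@H:4]1C[C-:3]1C`, drawn with a positive formal charge on C1 and a negative formal charge on C3, the hydroxyl group still on C1 and the three-membered ring still closed. The reacting atoms H1, C1, C4, C3 and H3 make up a ring of five atoms at the transition state.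

Several matters are left open by the drawing. How high is the barrier? Where on the path does the transition state lie? Do the three bonds change in a single event or in separate ones? And where do the two hydrogens stand relative to their carbons and to each other near either end of the stretch?

Two conventions are needed for what comes next. On the energies, barriers are counted from the minimum at the reactant end of the path; unless something else is named they are given in electronic energy, in the gas phase, at B3LYP-D3(BJ)/def2-SVP. On the bonding, bond orders are Wiberg bond orders in the IAO basis and charges are IAO charges.

Near the reactant end, the things to look at are the two bonds from carbon to hydrogen and the gap between H1 and H3. The calculation finds that at 9% of the stretch of the path in which the bonds change the electronic energy at B3LYP-D3(BJ)/def2-SVP in the gas phase is 80.1 kcal/mol above the minimum at the reactant end of the path, with H1-H3 at 1.67 Å (bond order 0.04), C1-H1 at 1.49 Å (0.78), C3-H3 at 1.14 Å (0.90).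

The next matter is the top of the path. According to the calculation, the transition state comes at 47% of the stretch of the path in which the bonds change, and judged by how far the bond changes have come, the transition state is central. For the bond that C3 gives up and the bond that the hydrogens make, C3-H3 and H1-H3 are about equally far along at the transition state. The climb comes out as a barrier of 117.5 kcal/mol in electronic energy above the minimum at the reactant end of the path at B3LYP-D3(BJ)/def2-SVP in the gas phase. A second treatment of the same geometries yields a barrier of 125.2 kcal/mol in electronic energy above the minimum at the reactant end of the path at ωB97M-V/def2-TZVP//B3LYP-D3(BJ)/def2-SVP in the gas phase.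

On the question of one event or several, the calculation finds that along the path the bonds change in one stage.

What remains is the product end, where the interest lies in the contact that H1 and H3 still keep with C1 and C3 and in the length of the bond between them. There the calculation shows that at 92% of the stretch of the path in which the bonds change the electronic energy at B3LYP-D3(BJ)/def2-SVP in the gas phase is 102.3 kcal/mol above the minimum at the reactant end of the path, with H1-H3 at 0.79 Å (bond order 0.87), C1-H1 at 2.26 Å (0.05), C3-H3 at 1.87 Å (0.11).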